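What can be read off the drawing alone? The reactant `C(O[CH:7]=[O:6])[C:3]#[CH:4]` is a formate ester of a propargyl alcohol. C7 is the formyl carbon: it bears a hydrogen, the carbonyl oxygen O6 and the ester oxygen. That ester oxygen is joined to a methylene group, and the methylene group is joined to C3, the inner carbon of the alkyne. C4 is the outer alkyne carbon and bears a hydrogen. In the product `C1O[CH:7]=[CH:4][C:3]1=[O:6]` a ring of five atoms has closed, and O6 sits on C3 as a ketone oxygen.

Which bonds must change for that? C7-C4 forms and closes the ring. O6-C3 forms. O6-C7 breaks. C3-C4 is drawn triple in the reactant and single in the product. The four reacting atoms C7, O6, C3 and C4 make up a ring of four atoms in the transition state.

What would one expect from these structures alone? The forecaster reasoned that O6 would reach toward the alkyne at the outset, so that O6-C3 should change before C7-C4. It reasoned that electron density would then be pushed onto C4, which should become the partner for C7. The breaking of O6-C7 was expected to come along with the ring closure, since the forecaster thought that this break would become cheap only once the new carbonyl group at C3 was forming. The forecaster pictured a path in two stages through one transition state. It reasoned that the saddle point would be central, with O6-C3 largely made and the other two changes only starting. The forecaster argued that the alkyne would have to bend and that a carbonyl double bond would have to be given up without a catalyst, so the climb should be costly.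

Before any number can be weighed, its conventions have to be known. For the energies, what follows is electronic energy at B3LYP-D3(BJ)/def2-SVP in the gas phase wherever nothing else is named, with each barrier counted from the minimum at the reactant end of the path. For the bonds, the bond orders are of Wiberg's kind, in the IAO basis.

Where do the three changing contacts stand at the start of the stretch, and what has been paid by then? The calculation gives a point there: 1% into the stretch of the path in which the bonds change, the electronic energy at B3LYP-D3(BJ)/def2-SVP in the gas phase stands at 58.4 kcal/mol above the minimum at the reactant end of the path; C7-C4 is 2.66 Å long (bond order 0.04), O6-C3 is 1.99 Å long (0.12), O6-C7 is 1.22 Å long (1.72).

The next thing to look at is the oxygen, which sits between its old partner C7 and its new partner C3, and the gap across which the ring has to close. At the middle of the stretch, 50% into that stretch the energy stands at 102.4 kcal/mol; C7-C4 is 2.00 Å long (bond order 0.29), O6-C3 is 1.45 Å long (0.84), O6-C7 is 1.42 Å long (0.94).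

Where on this stretch is the top? By the calculation, the transition state lies at 68% of the stretch of the path in which the bonds change. On its position: the blind forecast that the transition state would be central holds: judged by how far the bond changes have come, the transition state is central.

How do the bonds compare at that top? The calculation finds that at the transition state, O6-C7 is further along than C7-C4. On the sequence: the blind forecast that O6-C3 would change before C7-C4 along the path has the numbers leaning its way: they put O6-C3 ahead, though not by enough on every measure for a firm call. On the form of the path: the forecast that the path would run in two stages holds: the path runs in two stages through a single transition state, with no minimum between them.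

How high is the top itself? The calculation gives a barrier of 115.1 kcal/mol in electronic energy above the minimum at the reactant end of the path at B3LYP-D3(BJ)/def2-SVP in the gas phase. With the energy taken again on the same geometries, it gives a barrier of 108.6 kcal/mol in electronic energy above the minimum at the reactant end of the path at ωB97M-V/def2-TZVP//B3LYP-D3(BJ)/def2-SVP in the gas phase. On the height: the blind forecast of 50.0 kcal/mol for the barrier in electronic energy above the minimum at the reactant end of the path at B3LYP-D3(BJ)/def2-SVP in the gas phase came out 65.1 kcal/mol too low.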